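`C[Si](C)(C)C[N+:6]([BH-:1](C)C)=[CH2:5]>>C[Si](C)(C)C[N:6]([B:1](C)C)[CH3:5]`

`CC(=O)OC[N+:6]([BH-:1](C)C)=[CH2:5]>>CC(=O)OC[N:6]([B:1](C)C)[CH3:5]`

One class holds both reactions shown: taken from left to right as drawn, either one is a hydride shift from boron to carbon in the Lewis adduct of a borane and an imine.

A single group separates the two reactions: the substituent on N6 is (trimethylsilyl)methyl in the (trimethylsilyl)methyl member and acetoxymethyl in the acetoxymethyl member. The left-hand side of each reaction is one molecule with formal charges, positive on N6 and negative on B1. In it N6 is bonded to B1, to the varied group, and by a double bond to the methylene carbon C5, while B1 bears two methyl groups and the hydrogen H1. The right-hand side is again one molecule, now with no formal charges. The bond that it has and the left-hand side has not is H1-C5, and C5 is a methyl carbon on N6. B1-H1 is lost, and B1 is left with its two methyl groups and N6. C5-N6 drops to a single bond. On both sides and in both members, the varied group is attached through its own methylene carbon to N6, an atom whose bonds change. The silicon of the one member and the ester oxygen of the other each stand two bonds from N6.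

What is compared throughout is the electronic reaction energy in the gas phase; a reaction energy is, for both members, the difference between the reactant and the product, each at its lowest located minimum, left-hand side subtracted from right-hand side; the structures of reactants and products were optimised once, at B3LYP-D3(BJ)/def2-SVP, and both levels use them; a difference of 1.0 kcal/mol or less is too close to call; above that, the lower reaction energy is the more negative or less positive one. The reaction energies at B3LYP-D3(BJ)/def2-SVP are -31.8 kcal/mol (the (trimethylsilyl)methyl member) and -39.8 kcal/mol (the acetoxymethyl member), so that the acetoxymethyl member lies 8.0 kcal/mol lower. The (trimethylsilyl)methyl member has a reaction energy of -31.5 kcal/mol at ωB97M-V/def2-TZVP, the acetoxymethyl member one of -39.5 kcal/mol; the two differ by 8.0 kcal/mol, with the acetoxymethyl member the lower. The difference, the acetoxymethyl member's reaction energy less the (trimethylsilyl)methyl member's, is itself a reaction energy: that of a formal exchange, the acetoxymethyl member's reaction run forwards and the (trimethylsilyl)methyl member's run backwards. On going from B3LYP-D3(BJ)/def2-SVP to ωB97M-V/def2-TZVP the reaction energy of the (trimethylsilyl)methyl member shifts by +0.3 kcal/mol, the one of the acetoxymethyl member by +0.3 kcal/mol; the difference is -8.0 kcal/mol both times: unchanged to the tenth. Within the class (130 counted pairs from 95 reactions), the median shift of a reaction energy is 0.3 kcal/mol in size, the median change of a difference 0.3 kcal/mol; eight in ten differences change by 0.6 kcal/mol or less; a lower member is named at B3LYP-D3(BJ)/def2-SVP in 86 pairs; at ωB97M-V/def2-TZVP that member stays lower in 79, gives way in none, and the call is too close in 7; this pair is one of the pairs counted for the class. For a pair of the class that was not counted, take the difference at ωB97M-V/def2-TZVP to be its value at B3LYP-D3(BJ)/def2-SVP: within 0.6 kcal/mol of that value eight times out of ten; in 79 of the 86 ranked pairs the lower member stays the same; for a single reaction energy the median shift, 0.3 kcal/mol, is not above the 0.3 kcal/mol by which a difference changes; the accuracy of either level is not what these counts test. The rule holds exactly here: the difference is the same to the tenth at both settings; the ranking is the same both times: the acetoxymethyl member lies lower at B3LYP-D3(BJ)/def2-SVP and at ωB97M-V/def2-TZVP.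

How often such an estimate holds was counted on some computed cases of the class; for further cases it may hold less often.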